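Question: in `C/[N:8]=[N+:4](\C)[N-:3]C(=O)C(F)(F)F.CS[C:2]#[C:7]C>>CS[C:2]1=[C:7](C)[N:3](C(=O)C(F)(F)F)[N:4](C)[N:8]1C`, which bonds have to be made and broken, and how far does the barrier of this step depend on the kind of calculation?

As drawn, from left to right, this step is a 1,3-dipolar cycloaddition of an azimine to an alkyne.

Answer: two bonds have to be made, N8-C2 and N3-C7, while N8-N4 drops to a single bond and C2-C7 drops to a double bond. Of the bonds drawn in the two reactants, none breaks outright.

The azimine is an open chain of three nitrogen atoms. N8, at one end, carries a methyl group and is joined to the central N4 by a double bond. N4 carries a second methyl group and the formal positive charge. N3, at the other end, is joined to N4 by a single bond, carries the formal negative charge and bears a trifluoroacetyl group, attached through its carbonyl carbon.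

The alkyne has its triple bond between C2 and C7. C2 bears a methylthio group, attached through sulfur, and C7 bears a methyl group. The two ends of the alkyne therefore differ, and so do the two ends of the azimine. As drawn, the methyl-bearing end of the azimine, N8, bonds to the sulfur-bearing carbon C2, and the acylated end, N3, bonds to the methyl-bearing carbon C7.

The product is a neutral five-membered ring of C2, C7, N3, N4 and N8, with the two formal charges gone. Each nitrogen atom of this ring now has three single bonds, and the ring's one double bond lies between the two carbon atoms.

Geometries from B3LYP-D3(BJ)/def2-SVP; on them electronic energies in the gas phase, barriers from the separated molecules.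

5.1 kcal/mol at B3LYP-D3(BJ)/def2-SVP, 13.1 kcal/mol at ωB97M-V/def2-TZVP: this step's barrier moves by +8.0 kcal/mol between the two.

In its class, 255 steps computed alike, the same change comes to +6.0 kcal/mol in the median and to between +3.8 kcal/mol and +7.3 kcal/mol in eight of ten: this step lies over the upper end of that span.

What to allow for on a next step of this class computed alike: 2.2 kcal/mol around the barrier at B3LYP-D3(BJ)/def2-SVP with the class's median added, as in eight of ten or more of these steps.

This step's own sum, 11.1 kcal/mol, misses its barrier at ωB97M-V/def2-TZVP by 2.0 kcal/mol: within the allowance.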